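Let us begin with what stays the same. In both reactions the partner `[CH2-][N+]#CCC` meets a terminal alkyne, and the carbon skeleton that reacts is identical. On the board we draw the methylthio member: `CC[C:7]#[N+:4][CH2-:5].CS[C:9]#[CH:6]>>CC[C:7]1=[N:4][CH2:5][C:9](SC)=[CH:6]1`. Two bonds form, C7-C6 and C5-C9, so a ring closes through N4. C6-C9, drawn triple in the alkyne, is drawn double in the ring, and N4-C7 likewise goes from triple to double. C6 keeps its hydrogen in both reactions, and the ethyl group stays on C7.

Now for the one thing we change. The alkyne is either `[CH:6]#[C:9]SC` or `[CH:6]#[C:9]Cl`, with a methylthio group or a chlorine atom on C9. That group therefore sits directly on an atom that takes on a new bond, C5-C9, and it stands next to C6, the atom that takes on the other one.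

This leaves us with several open questions. What happens to the barrier? What charge does C9 carry at the transition state? How far has each new bond come? Where does each reaction end?

We start with the energy, and what follows is electronic energy at ωB97M-V/def2-TZVP on geometries from B3LYP-D3(BJ)/def2-SVP in the gas phase, with each barrier counted from the separated molecules, wherever nothing else is named. In the calculation, going from the chloro member to the methylthio member lowers the barrier in electronic energy above the separated molecules at ωB97M-V/def2-TZVP//B3LYP-D3(BJ)/def2-SVP in the gas phase by 2.6 kcal/mol, from 7.2 kcal/mol to 4.6 kcal/mol.

Let us look at the two transition states in turn. By bond order is meant the Wiberg bond order in the IAO basis, by charge the IAO charge, at B3LYP-D3(BJ)/def2-SVP. For the pair, the transition state is early in both members. Our attention goes to C5-C9, the bond at the atom carrying the group, and we set it beside C7-C6. Within the chloro member, C5-C9 and C7-C6 are about equally far along at the transition state of the chloro member.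

How do the two members compare at these bonds and at the carbons around them? The two members are about the same in the share of its change in bond order that C7-C6 has made, the share of its change in bond order that C5-C9 has made, the charge on C7, the charge on C5 and the charge on C6, all at the transition state.

That brings us back to C9 itself, where the group sits. The charge on C9 at the transition state of the methylthio member, -0.25 e, is more negative than that at the transition state of the chloro member, -0.14 e.

Now we move to the far end of the path, the rings `CCC1=NCC(SC)=C1` and `CCC1=NCC(Cl)=C1`. Computed from the relaxed molecules, the reaction energy in electronic energy between the separate, relaxed molecules of the two sides at ωB97M-V/def2-TZVP//B3LYP-D3(BJ)/def2-SVP in the gas phase for the methylthio member, -100.1 kcal/mol, is higher than that for the chloro member, -104.6 kcal/mol.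

We close by writing one further pair of barriers on the board. The barrier in electronic energy above the separated molecules at B3LYP-D3(BJ)/def2-SVP in the gas phase for the chloro member, 4.9 kcal/mol, is higher than that for the methylthio member, 1.6 kcal/mol.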